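`CC[N:8]=[N+:3]=[N-:2].N#C[C:6]#[C:7]C#N`

Read off the drawing: an ethyl group sits on N8, at one end of the azide chain N8, N3, N2. The other end, N2, carries no group. In the alkyne, a cyano group sits on each of C6 and C7, the two carbons of the central triple bond. The step as drawn is `CC[N:8]=[N+:3]=[N-:2].N#C[C:6]#[C:7]C#N>>CC[n:8]1[n:3][n:2][c:7](C#N)[c:6]1C#N`. Two bonds form, N8-C6 and N2-C7. The product has a five-membered ring of three nitrogens and two carbons.

As drawn, from left to right, this step is a 1,3-dipolar cycloaddition of an azide to an alkyne.

The forecaster reasoned that the two cyano groups would pull electron density out of the alkyne's pi system and lower its empty orbital. The main interaction should run from the azide's filled orbital into that empty one. It expected a much lower barrier than for an unactivated alkyne. Bending the alkyne and the azide should cost some energy, which would keep the barrier from vanishing.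

For the energy of the step, the forecaster reasoned that two pi bonds would give way to two new sigma bonds. The new ring should add to that payoff, and the cyano groups should add a little stabilization through conjugation. It expected the reaction energy to be strongly negative.

Now the numbers, and what follows is electronic energy at ωB97M-V/def2-TZVP on geometries from B3LYP-D3(BJ)/def2-SVP in the gas phase, with each barrier counted from the separated molecules, wherever nothing else is named. The saddle point comes with a 13.2 kcal/mol barrier above the separated molecules, in electronic energy at ωB97M-V/def2-TZVP//B3LYP-D3(BJ)/def2-SVP in the gas phase. The blind forecast of 12.0 kcal/mol for the barrier in electronic energy above the separated molecules at ωB97M-V/def2-TZVP//B3LYP-D3(BJ)/def2-SVP in the gas phase proved 1.2 kcal/mol too low, which counts as a hit.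

Next, the zero of the count. The minimum at the reactant end of the path is a starting point of its own, and it gives a 17.1 kcal/mol barrier above the complex of the two partners, in electronic energy at ωB97M-V/def2-TZVP//B3LYP-D3(BJ)/def2-SVP in the gas phase. The gap between the two zeros has a value of its own too: counted from the complex of the two partners the barrier in electronic energy at B3LYP-D3(BJ)/def2-SVP in the gas phase is 5.8 kcal/mol higher than counted from the separated molecules. Keep basis-set superposition in mind: with a double-zeta basis, partners that sit close use each other's basis functions, so the complex and the saddle point both come out a few kcal/mol too low relative to the separated molecules.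

Then the level of theory, with every geometry kept. The barrier in electronic energy above the separated molecules in the gas phase, always with the saddle point and the minima on both sides as optimised at B3LYP-D3(BJ)/def2-SVP, comes to 9.6 kcal/mol at B3LYP-D3(BJ)/def2-SVP, 12.1 kcal/mol at M06-2X/6-31G(d), 11.1 kcal/mol at PBE0-D3(BJ)/def2-TZVP, 13.9 kcal/mol at ωB97X-D/6-311+G(d,p) and 13.2 kcal/mol at ωB97M-V/def2-TZVP. Taking the shifts one at a time, going from B3LYP-D3(BJ)/def2-SVP to M06-2X/6-31G(d)//B3LYP-D3(BJ)/def2-SVP, in electronic energy in the gas phase, raises the barrier, counted from the separated molecules, by 2.5 kcal/mol. Likewise, going from B3LYP-D3(BJ)/def2-SVP to PBE0-D3(BJ)/def2-TZVP//B3LYP-D3(BJ)/def2-SVP, in electronic energy in the gas phase, raises the barrier, counted from the separated molecules, by 1.5 kcal/mol. The third comparison: going from B3LYP-D3(BJ)/def2-SVP to ωB97X-D/6-311+G(d,p)//B3LYP-D3(BJ)/def2-SVP, in electronic energy in the gas phase, raises the barrier, counted from the separated molecules, by 4.3 kcal/mol.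

Last come the continuum solvents. At B3LYP-D3(BJ)/def2-SVP, in electronic energy, a conductor-like polarizable continuum model of acetonitrile in place of the gas phase moves the barrier, counted from the separated molecules, by 0.6 kcal/mol: the two values count as about the same. Swapping the model, at B3LYP-D3(BJ)/def2-SVP, in electronic energy, the SMD (solvation model based on density) continuum model of acetonitrile in place of the gas phase lowers the barrier, counted from the separated molecules, by 1.1 kcal/mol. For the other solvent, at B3LYP-D3(BJ)/def2-SVP, in electronic energy, a conductor-like polarizable continuum model of toluene in place of the gas phase moves the barrier, counted from the separated molecules, by 0.3 kcal/mol: the two values count as about the same. And with its second model, at B3LYP-D3(BJ)/def2-SVP, in electronic energy, the SMD (solvation model based on density) continuum model of toluene in place of the gas phase moves the barrier, counted from the separated molecules, by 0.6 kcal/mol: the two values count as about the same.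

Now where the step leads. The path shows a reaction energy of -65.8 kcal/mol between the minima at the two ends of the path, in electronic energy at B3LYP-D3(BJ)/def2-SVP in the gas phase. It also shows a reaction energy of -73.3 kcal/mol between the minima at the two ends of the path, in electronic energy at ωB97M-V/def2-TZVP//B3LYP-D3(BJ)/def2-SVP in the gas phase. The step delivers a reaction energy of -77.2 kcal/mol between the separate, relaxed molecules of the two sides, in electronic energy at ωB97M-V/def2-TZVP//B3LYP-D3(BJ)/def2-SVP in the gas phase. The blind forecast of -66.0 kcal/mol for the reaction energy in electronic energy between the separate, relaxed molecules of the two sides at ωB97M-V/def2-TZVP//B3LYP-D3(BJ)/def2-SVP in the gas phase proved 11.2 kcal/mol too high.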